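In `C[C@H:9](c1ccco1)[C:2](=O)[CH:3]=[N+:6]=[N-:5]>>C[C@H:9](c1ccco1)[CH:3]=[C:2]=O.[N:6]#[N:5]`, the reactant's carbon C9 carries a methyl group, a hydrogen and a furan ring, attached through the ring carbon next to the ring oxygen, and its remaining bond goes to the carbonyl carbon C2. On the other side of C2 stands C3, which bears one hydrogen and the diazo group. C3 is doubly bonded to N6, which has the formal positive charge, and N6 is doubly bonded to the terminal atom N5, which has the formal negative charge. The reactant is a diazoketone in which C2 joins the furan-bearing carbon C9 to the diazo carbon C3. In the one step drawn, C3-N6 breaks and N6 and N5 leave as dinitrogen, with a triple bond between them. In the same step C9-C2 breaks and C9-C3 forms, which moves C9 from the carbonyl carbon to its neighbour. The new organic product is a ketene: C2-C3 rises to a double bond, C3 now bears C9 and its hydrogen, and C2 bears only C3 and the oxygen.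

47 reactions that we have computed ourselves make up a card (the numbers of one class's reactions, counted together) of this reaction's class: each is, as drawn, a Wolff rearrangement; all of them start from a diazoketone whose carbonyl carbon is bound to a CH2 group or a saturated CH group. The level is ωB97M-V/def2-TZVP//B3LYP-D3(BJ)/def2-SVP in the gas phase, the energies are electronic, and a barrier counts from the minimum at the reactant end of the path. With 33.9 kcal/mol as their median, eight of ten of the card's barriers fall between 32.7 kcal/mol and 37.0 kcal/mol. The card's test on itself: each member is left out in turn and given the median of the others; the mean absolute error is 1.4 kcal/mol, and 81% of the estimates lie within two kcal/mol. For this reaction, left out of the count, the card says 33.9 kcal/mol. This reaction's calculated barrier is 35.1 kcal/mol. Against the card's middle eight tenths this barrier lies inside the span. The estimate came out 1.2 kcal/mol too low, a miss about as large as the card's mean error of 1.4 kcal/mol. At the saddle point, C9-C3: between 2.21 Å and 2.28 Å in eight of ten of the card's reactions, 2.24 Å by the card's estimate, 2.27 Å in the calculation; C9-C2: between 1.59 Å and 1.66 Å in eight of ten of the card's reactions, 1.61 Å by the card's estimate, 1.65 Å in the calculation; C3-N6: between 2.09 Å and 2.22 Å in eight of ten of the card's reactions, 2.16 Å by the card's estimate, 2.05 Å in the calculation.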